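The diene `CC(=O)O/[CH:2]=[CH:7]\[CH:5]=[CH2:3]` carries an ester oxygen on C2, the carbon at one end of its four-carbon chain, and its other end, C3, is a methylene end. The aldehyde `FC[CH:1]=[O:9]` has a fluoromethyl group on the carbonyl carbon C1, which is double-bonded to O9. Two new bonds join these partners and close a ring of six atoms. The fork lies in which end of the diene meets which end of the carbonyl. In the meta pairing, drawn as `CC(=O)O/[CH:2]=[CH:7]\[CH:5]=[CH2:3].FC[CH:1]=[O:9]>>CC(=O)O[C@@H:2]1[CH:7]=[CH:5][CH2:3][C@@H:1](CF)[O:9]1`, C3-C1 forms and C2-O9 closes, which leaves the ester oxygen and O9 on the same ring carbon. In the ortho pairing, drawn as `CC(=O)O/[CH:2]=[CH:7]\[CH:5]=[CH2:3].FC[CH:1]=[O:9]>>CC(=O)O[C@H:2]1[CH:7]=[CH:5][CH2:3][O:9][C@H:1]1CF`, C2-C1 forms and C3-O9 closes, which puts C1 with its fluoromethyl group next to C2 with its ester group. In both pairings C1-O9, C2-C7 and C3-C5 drop to single bonds, and C5-C7 rises to a double bond. Each pairing comes in an endo and an exo form, which gives four paths: endo meta, exo ortho, exo meta and endo ortho.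

From the structures the forecaster reasoned that the ester oxygen on C2 would raise the electron density on C3 and that C3 would attack C1. The forecaster expected that O9 would close onto C2 in the meta pairing. The forecaster expected that the ortho pairing would run against this polarization and that both ortho paths would lie above both meta paths. The forecaster expected endo meta slightly below exo meta, because a polar carbon-fluorine bond should interact favourably with the diene in the endo orientation. In the ortho pair the forecaster expected endo ortho above exo ortho, on the mistaken premise that an endo fluoromethyl group should sit close to the ester group on C2; with this Z diene it is the exo fluoromethyl group that does.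

Energies are given in electronic energy at ωB97M-V/def2-TZVP//B3LYP-D3(BJ)/def2-SVP in the gas phase and a barrier is counted from the separated molecules, unless something else is named. The blind forecast that the barriers would rise in the order the endo meta path, the exo meta path, the exo ortho path and the endo ortho path does not hold: in rising order of the barrier in electronic energy above the separated molecules at ωB97M-V/def2-TZVP//B3LYP-D3(BJ)/def2-SVP in the gas phase: the endo meta path, 22.9 kcal/mol; the exo meta path, 24.2 kcal/mol; the endo ortho path, 26.0 kcal/mol; the exo ortho path, 30.3 kcal/mol.

Set the two meta paths side by side: the endo meta path is favoured over the exo meta path, of the paths computed. In the calculation, the barrier in electronic energy above the separated molecules at ωB97M-V/def2-TZVP//B3LYP-D3(BJ)/def2-SVP in the gas phase of the endo meta path lies 1.3 kcal/mol below that of the exo meta path. Between the two endo paths, the barrier in electronic energy above the separated molecules at ωB97M-V/def2-TZVP//B3LYP-D3(BJ)/def2-SVP in the gas phase of the endo ortho path lies 3.1 kcal/mol above that of the endo meta path. The four paths span a range of 7.4 kcal/mol between the lowest and the highest value of the barrier in electronic energy above the separated molecules at ωB97M-V/def2-TZVP//B3LYP-D3(BJ)/def2-SVP in the gas phase in the series.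

Now the transition states, where the reacting atoms form a ring of six atoms on every path. Charges are IAO charges and bond orders are Wiberg bond orders in the IAO basis, at B3LYP-D3(BJ)/def2-SVP. Start with the endo meta path. The two forming bonds have made 40% of their change in bond order on average at the transition state of the endo meta path, and the transition state of the endo meta path is early. The meta pairing in its exo form comes next. The two forming bonds have made 39% of their change in bond order on average at the transition state of the exo meta path, and the transition state of the exo meta path is early. On the ortho side the forming bonds are C2-C1 and C3-O9. The two forming bonds have made 42% of their change in bond order on average at the transition state of the exo ortho path, and the transition state of the exo ortho path is central. For the remaining path, the two forming bonds have made 44% of their change in bond order on average at the transition state of the endo ortho path, and the transition state of the endo ortho path is central. On the balance between the two forming bonds, in rising order of the synchronicity at the transition state: the endo meta path, 0.79, and the exo meta path, 0.80, about the same; the endo ortho path, 0.92, and the exo ortho path, 0.95, about the same.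

The carbons of the forming bonds carry -0.30 e on C3 at the transition state of the endo meta path, 0.19 e on C2 and 0.15 e on C1. The same carbons carry 0.03 e on C2 at the transition state of the endo ortho path, -0.13 e on C3 and 0.13 e on C1. How does the charge on O9 compare across the four paths? In rising order of the charge on O9 at the transition state: the endo meta path, -0.48 e, and the exo meta path, -0.47 e, about the same; the endo ortho path, -0.44 e, and the exo ortho path, -0.43 e, about the same. Does the charge on O9 go along with the barrier here?

Among the four paths, in every pair that differs in both, the lower barrier in electronic energy above the separated molecules at ωB97M-V/def2-TZVP//B3LYP-D3(BJ)/def2-SVP in the gas phase goes with the more negative charge on O9 at the transition state; in two further pairs the barrier differs though that charge does not.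

Now the reaction energies. In rising order of the reaction energy in electronic energy between the separate, relaxed molecules of the two sides at ωB97M-V/def2-TZVP//B3LYP-D3(BJ)/def2-SVP in the gas phase: the endo meta path, -35.1 kcal/mol; the exo meta path, -33.8 kcal/mol; the exo ortho path, -29.4 kcal/mol, and the endo ortho path, -28.7 kcal/mol, about the same. Does the reaction energy go along with the barrier here?

Among the four paths, in every pair that differs in both, the lower barrier in electronic energy above the separated molecules at ωB97M-V/def2-TZVP//B3LYP-D3(BJ)/def2-SVP in the gas phase goes with the lower reaction energy between the separate, relaxed molecules of the two sides; in one further pair the barrier differs though the reaction energy does not.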